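`C1C[C:4](=[O+:1][O-:8])C1.CC(=O)CC[SH:3]`

At the reacting carbon C4 of `C1C[C:4](=[O+:1][O-:8])C1` sit two methylene groups of a four-membered carbon ring and a double bond to O1; O1 carries a formal plus charge, and the terminal O8 bound to it carries a formal minus charge. At the other reacting end, S3 of `CC(=O)CC[SH:3]` carries H3 and a methylene group, and a second methylene group links that one to a ketone carbonyl with a methyl group on it. The product side is the single molecule `CC(=O)CC[S:3][C:4]1([O:1][OH:8])CCC1`. The step drawn here, read from left to right, is an addition of the S-H bond of a single thiol molecule across a carbonyl oxide, computed in the gas phase.

Two molecules go in and one comes out. Two new bonds stand on the product side: C4-S3 forms, joining the sulfur to the ring carbon, and O8-H3 forms on the terminal oxygen. S3-H3 breaks, and H3 passes to O8. C4-O1 drops to a single bond, and the formal charges on O1 and O8 are gone from the drawing. C4 now has four neighbours: S3, O1 and its two ring methylene groups. It bears a sulfur substituent and a hydroperoxide group on the same carbon, and S3 is a thioether sulfur between C4 and the chain leading to the ketone.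

The comparison is of electronic energies in the gas phase; one set of geometries, optimised at B3LYP-D3(BJ)/def2-SVP, serves both levels; reaction energies are differences between the separate, relaxed molecules of the two sides. From M06-2X/def2-TZVP to ωB97M-V/def2-TZVP this step's reaction energy goes from -52.7 kcal/mol to -51.8 kcal/mol: a shift of +0.9 kcal/mol. In this class, with 92 steps counted, shifts run from +0.7 kcal/mol to +1.2 kcal/mol in eight cases of ten, with a median of +0.9 kcal/mol; this step, one of those counted, lies inside that span. On a further step of the class, the reaction energy at ωB97M-V/def2-TZVP is estimated as the one at M06-2X/def2-TZVP plus 0.9 kcal/mol, give or take 0.3 kcal/mol, as far as that span reaches from the median; the margin is on the shift between the two levels alone, not on how accurate either level is. Worked on this step, -52.7 kcal/mol plus 0.9 kcal/mol makes -51.8 kcal/mol: the value at ωB97M-V/def2-TZVP, to the tenth; if the 0.9 kcal/mol is left out, the gap comes to 0.9 kcal/mol.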